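`O=[C:9]=[C:2](Cl)Cl.CC(C)(c1ccoc1)[C:4]#[CH:3]`

You have two bonds to make here, C2-C4 and C9-C3, and you can read them off the labels in `O=[C:9]=[C:2](Cl)Cl.CC(C)(c1ccoc1)[C:4]#[CH:3]>>CC(C)(c1ccoc1)[C:4]1=[CH:3][C:9](=O)[C:2]1(Cl)Cl`. The step drawn here, read from left to right, is a [2+2] cycloaddition of a ketene with an alkyne to a cyclobutenone. What are the two molecules? On the left stands the ketene, a chain of oxygen, C9 and C2, with C9 double-bonded to both of its neighbours and two chlorines on C2. The alkyne has a terminal C3, which bears one hydrogen and is triple-bonded to C4. What sits on C4? A quaternary carbon that carries two methyl groups and a furan ring, attached through a ring carbon one atom removed from the ring oxygen. Which atoms pair up? C2, the carbon with the chlorines, bonds to C4, the alkyne carbon with the substituent, and C9, the carbonyl carbon, bonds to C3, the alkyne carbon with the hydrogen. Does any bond break outright? None does as drawn: C2-C9 drops to a single bond, and C3-C4, a triple bond in the alkyne, is a double bond on the right. The product has a new four-membered carbon ring, in the order C2, C4, C3, C9. In it C2 is a saturated carbon with two chlorines, C9 a carbonyl carbon, C3 an alkene carbon with a hydrogen, and C4 an alkene carbon with the quaternary carbon. Counted from the separated molecules: electronic energies, gas phase, geometries from B3LYP-D3(BJ)/def2-SVP throughout. At M06-2X/def2-TZVP this step's barrier is 14.2 kcal/mol, at ωB97M-V/def2-TZVP 13.8 kcal/mol: a move by -0.4 kcal/mol. The median move among 102 steps of its class computed alike is -0.8 kcal/mol; eight of ten of those steps lie between -1.5 kcal/mol and 0.0 kcal/mol: this step lies inside that span. What carries over to a next step computed alike is the barrier at M06-2X/def2-TZVP plus the class's median, with an allowance of 0.8 kcal/mol, as an estimate of the barrier at ωB97M-V/def2-TZVP: it held in eight of ten or more of these steps. If nothing is added, this step's barrier at M06-2X/def2-TZVP is 0.4 kcal/mol off the one at ωB97M-V/def2-TZVP; the sum with the median is 13.4 kcal/mol, 0.4 kcal/mol the distance left: within the allowance. This step is one of the 102 steps counted.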